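Student: How high is the barrier when the acyl epoxide `C=CC(=O)[C@@H]1O[C@@H]1C` rearranges to the four-membered ring ketone `C=C[C@@H]1O[C@H](C)C1=O`, and what does the transition state look like?

A good way into your question is a blind forecast set against the calculation. The forecaster could see the two drawn structures, the list of bonds that change, and the method and medium to be used. It could see no energy, no length and no bond order. With labels the step is `C=[CH:3][C:1](=O)[C@@H:6]1O[C@@H:8]1C>>C=[CH:3][C@@H:6]1O[C@H:8](C)[C:1]1=O`.

Read the drawing yourself to begin with. In the reactant the carbonyl carbon C1 carries the vinyl carbon C3 and the epoxide carbon C6. C6 shares the three-membered ring with the oxygen and with C8, which bears the methyl group. Between reactant and product, C6-C3 forms and C8-C1 forms, while C6-C8 breaks and C1-C3 breaks. In the product C1 sits inside a four-membered ring with C6, the oxygen and C8, and the vinyl group stands on C6. The four reacting atoms make a ring of four at the transition state.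

Now the forecast. The forecaster reasoned that two sigma bonds trade places in one event, and it thought that each migrating group would have to be partly bonded to both of its partners at once. Such a compact four-centre arrangement should be costly, in the forecaster's view. It reasoned that the product is a small ring as well, so that the reaction energy would give hardly any pull. The barrier was therefore expected to be high. The forecaster pictured C3 bridging between C1 and C6, with the breaking C1-C3 bond expected to be strongly stretched and the forming C6-C3 contact expected to be slightly longer than that. The forecaster assumed a reaction close to thermoneutral with synchronous bond changes, so it expected a central transition state.

Then the calculation, geometry to begin with. The saddle point shows C6-C3 at 2.34 Å and C8-C1 at 1.64 Å and C6-C8 at 2.05 Å and C1-C3 at 1.59 Å at the transition state. For the next numbers, bond orders are Wiberg bond orders in the IAO basis and charges are IAO charges, at B3LYP-D3(BJ)/def2-SVP on the data set's geometries. On the two forming bonds: C6-C3 has made 11% of its change in bond order at the transition state, and C8-C1 has made 85% of its change in bond order. On the two breaking bonds: C6-C8 has made 97% of its change in bond order, and C1-C3 has made 20% of its change in bond order. Over all four, the four forming and breaking bonds have made 53% of their change in bond order on average, and the calculation gives a synchronicity of 0.53 at the transition state. The forecaster's assumption of synchronous bond changes does not hold: the changes at C8 run well ahead of those at C3.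

Now we need energies, and a convention for them: what follows is electronic energy at B3LYP-D3/TZVP in the gas phase wherever nothing else is named, with each barrier counted from the reactant as the data set optimised it on its own. The saddle point and the energies, at B3LYP-D3/TZVP, come from the RGD1 data set, which assigned the saddle point to this reaction with a trained classifier and reports no path followed from it at a DFT level; ours, on the data set's geometries, are the bond orders and charges, at B3LYP-D3(BJ)/def2-SVP. For the forward direction the calculation gives a barrier in electronic energy at B3LYP-D3/TZVP in the gas phase (above the reactant as the data set optimised it on its own) that comes to 63.8 kcal/mol. Between the two sides it gives a reaction energy in electronic energy at B3LYP-D3/TZVP in the gas phase (between the molecules of the two sides, each as the data set optimised it on its own) that comes to -2.1 kcal/mol. For the way back it gives a reverse barrier in electronic energy at B3LYP-D3/TZVP in the gas phase (above the product as the data set optimised it on its own) that comes to 65.8 kcal/mol.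

That leaves the verdicts, item by item. On the barrier: the blind forecast of 48.0 kcal/mol for the barrier in electronic energy at B3LYP-D3/TZVP in the gas phase (above the reactant as the data set optimised it on its own) lies 15.8 kcal/mol under the calculated value. On the forming bond to the vinyl carbon: the blind forecast of 2.15 Å for C6-C3 at the transition state is 0.19 Å shorter than the calculated value. On the breaking bond at the carbonyl carbon: the forecast of 2.05 Å for C1-C3 is 0.46 Å longer than the calculated value. On the position of the transition state: the blind forecast that the transition state would be central holds: the transition state is central.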